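`CO[C@@H:7]([CH2:3][CH:5]=[CH2:2])[CH:1]=[CH2:6]>>CO/[CH:7]=[CH:1]/[CH2:6][CH2:2][CH:5]=[CH2:3]`

`CC(=O)O[C@H:7]([CH2:3][CH:5]=[CH2:2])[CH:1]=[CH2:6]>>CC(=O)O/[CH:7]=[CH:1]/[CH2:6][CH2:2][CH:5]=[CH2:3]`

Taken from left to right as drawn, the one reaction is a Cope rearrangement and so is the other.

One group separates the two structures: the methoxy member carries a methoxy group on C7, and the acetoxy member carries an acetoxy group there. The left-hand side of each reaction is one open-chain diene. Its C7 bears that group, one hydrogen, a vinyl unit made of C1 and C6, and an allyl unit made of C3, C5 and C2. The right-hand side is again one open-chain diene, with a terminal double bond between C5 and C3 and a second double bond between C7 and C1. Across that second double bond, the oxygen on C7 and the carbon C6 are drawn trans. In both members, the right-hand side has a C2-C6 bond that is absent on the left, and the C3-C7 bond of the left-hand side is gone. C2-C5 and C1-C6 are double on the left and single on the right, and C5-C3 and C7-C1 are single on the left and double on the right. The changed group is joined through its oxygen to C7 on both sides, directly on an atom whose bonds change. C6 stands two bonds from C7 on each side, and C2 stands three.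

One definition serves both members: right-hand side less left-hand side, taken between the reactant and the product, each at its lowest located minimum; two reaction energies within 1.0 kcal/mol of each other are too close to call; otherwise the more negative one is named as the lower; gas phase and electronic energy are common to the four reaction energies; the four numbers rest on the structures optimised at B3LYP-D3(BJ)/def2-SVP.

Taken at B3LYP/def2-SVP, the reaction energy is -4.5 kcal/mol in the methoxy member's case and -2.6 kcal/mol in the acetoxy member's, so that the methoxy member lies 1.9 kcal/mol lower.

The methoxy member's reaction energy at B3LYP-D3(BJ)/def2-SVP amounts to -4.2 kcal/mol, the acetoxy member's to -0.8 kcal/mol; the two differ by 3.4 kcal/mol, with the methoxy member the lower.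

The acetoxy member's reaction energy less the methoxy member's equals the energy of an exchange on paper, in which the acetoxy member's reaction runs forwards and the methoxy member's backwards.

The shifts from B3LYP/def2-SVP to B3LYP-D3(BJ)/def2-SVP are +0.3 kcal/mol (the methoxy member) and +1.8 kcal/mol (the acetoxy member); the difference between the two changes by 1.5 kcal/mol, from +1.9 kcal/mol to +3.4 kcal/mol.

For 249 pairs from 192 reactions of the class, a pair's difference changes by a median of 0.9 kcal/mol, against 1.2 kcal/mol for a reaction energy alone, both as sizes; in eight pairs out of ten the change is 1.7 kcal/mol or less; a lower member can be named at B3LYP/def2-SVP in 201 pairs: at B3LYP-D3(BJ)/def2-SVP the same member is lower in 160, the other in 2, and the call is too close in 39; that count includes this pair.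

On a further pair from this class, the difference at B3LYP/def2-SVP serves as the estimate at B3LYP-D3(BJ)/def2-SVP, to within 1.7 kcal/mol eight times out of ten; the ranking is kept in 160 of 201 ranked pairs; the 0.9 kcal/mol of a difference compares with 1.2 kcal/mol for a reaction energy on its own: larger, though not double; the counts compare one setting with the other and give no verdict on either level.

This pair: a change of 1.5 kcal/mol in the difference, within the 1.7 kcal/mol that covers eight pairs in ten; the methoxy member stays the lower member, at B3LYP/def2-SVP and at B3LYP-D3(BJ)/def2-SVP.

How often such an estimate holds was counted on some computed cases of the class; for further cases it may hold less often.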